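`C[S@@:2](=[O:7])[CH2:1][CH2:3]c1ccoc1>>C[S:2][OH:7].c1cc([CH:3]=[CH2:1])co1`

`C[S@@:2](=[O:7])[CH2:1][CH2:3]C=O>>C[S:2][OH:7].O=C[CH:3]=[CH2:1]`

As drawn, from left to right, either reaction is a sulfoxide syn elimination.

One group separates the two structures: C3 carries a 3-furyl group in the 3-furyl member and a formyl group in the formyl member, and C3 is itself a reacting atom. The rest of each reactant is common to both. A methyl group and the oxygen O7 sit on the sulfoxide sulfur S2; S2 is bonded to the methylene carbon C1, and C1 to C3, which bears H3. The 3-furyl member holds a furan, a five-membered ring of four carbons and one oxygen, joined to C3 through a ring carbon that is not next to the ring oxygen. The formyl member is an aldehyde whose carbonyl carbon is bonded to C3. In both reactions H3 passes from C3 to O7: the H3-O7 bond forms and the H3-C3 bond breaks. The C1-S2 bond also breaks, C3-C1 rises to a double bond, and S2-O7 drops to a single bond. Both reactions give methanesulfenic acid, in which S2 carries the methyl group and O7 carries the former H3. The second product is an alkene: a furan bearing a vinyl group from the 3-furyl member, propenal from the formyl member.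

The kind of energy and the level stay the same throughout: electronic energy, at B3LYP-D3(BJ)/def2-SVP; the geometries come from the gas phase for both media; either member's barrier starts from the reactant at its lowest located minimum; which barrier is the lower is said only for gaps over 1.0 kcal/mol. For the 3-furyl member the barrier in the gas phase is 24.1 kcal/mol, for the formyl member it is 13.7 kcal/mol; between the two lies a gap of 10.4 kcal/mol, the formyl member being the lower. The 3-furyl member's barrier stands at 26.3 kcal/mol and the formyl member's at 15.5 kcal/mol in a conductor-like polarizable continuum model of acetonitrile, a gap of 10.8 kcal/mol with the formyl member as the lower. With the change of medium the 3-furyl member's barrier moves by +2.2 kcal/mol and the formyl member's by +1.8 kcal/mol; with its sign, as the formyl member's barrier less the 3-furyl member's, the gap reads -10.4 kcal/mol and then -10.8 kcal/mol: a move of 0.4 kcal/mol. For the 74 pairs counted in this class, which 69 reactions make up, barriers move by 1.8 kcal/mol in the median, gaps by 0.5 kcal/mol, each taken without its sign; in eight of ten pairs the gap moves by 1.5 kcal/mol at most; where the gap is called in the gas phase, in 59 pairs, the order holds in the conductor-like model of acetonitrile in 53, turns in 2 and is too close to call in 4; this pair is one of those counted. Where a further pair of the class comes in, the gap in the gas phase carries over to the conductor-like model of acetonitrile as it is, within 1.5 kcal/mol in eight cases of ten; a single barrier is another matter: its median move, 1.8 kcal/mol, is at least twice the gap's, 0.5 kcal/mol; what is counted is how the change of medium carries through a pair, not the error of the continuum model. Here the gap moves by 0.4 kcal/mol and so lies within the 1.5 kcal/mol that eight of ten keep; the pair's order holds: the formyl member has the lower barrier in the gas phase and in the conductor-like model of acetonitrile.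

How often such an estimate holds was counted on some computed cases of the class; for further cases it may hold less often.

A basis as small as def2-SVP describes oxidised sulfur poorly. Outside that comparison, on the same geometries, the more reliable ωB97M-V/def2-TZVP gives gas-phase barriers of 35.4 kcal/mol for the 3-furyl member and 22.2 kcal/mol for the formyl member.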